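At the reactant end there are two separate molecules. One is `CC(=O)[N-:2][N+:7](C)=[CH2:8]`: a methylene carbon C8 is drawn with a double bond to N7, which bears a methyl group and a formal positive charge, and N7 is bonded to N2, which bears a formal negative charge and an acetyl group. The other is `C[C:1](C#N)=[CH2:3]`: the methylene carbon C3 is drawn with a double bond to C1, which bears a methyl group and a cyano group.

The product is `CC(=O)[N:2]1[N:7](C)[CH2:8][CH2:3][C@:1]1(C)C#N`, a five-membered ring made of N2, N7, C8, C3 and C1. Two bonds form. C8-C3 forms between the two methylene carbons, and N2-C1 forms between the acylated nitrogen and the substituted carbon of the alkene. C8-N7 drops to a single bond, and C3-C1 drops to a single bond as well. The formal charges on N2 and N7 are gone in the drawn product. The shape of the transition state is endo.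

Several things are open. Where do the four reacting atoms stand at the start of the stretch in which the bonds change? How high is the climb, and where on the path is its top? Do the two new bonds close side by side, or one after the other?

Two conventions come in here. For all that concerns bonding, the bond orders are of Wiberg's kind, in the IAO basis. For the energies, energies are given in electronic energy at B3LYP-D3(BJ)/def2-SVP in the gas phase, unless something else is named, and a barrier is counted from the complex of the two partners.

Where do the atoms stand at the start? The things to look at are the two gaps that have to close, carbon to carbon and nitrogen to carbon. In the calculation, at 2% of the stretch of the path in which the bonds change the electronic energy at B3LYP-D3(BJ)/def2-SVP in the gas phase is 5.7 kcal/mol above the complex of the two partners, with C8-C3 at 2.63 Å (bond order 0.08), N2-C1 at 2.93 Å (0.03).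

Where is the top of the climb? According to the computed path, the transition state comes at 32% of the stretch of the path in which the bonds change. In terms of the bonds themselves, judged by how far the bond changes have come, the transition state is early.

How high is that top? The optimised saddle point stands at a barrier of 12.3 kcal/mol in electronic energy above the complex of the two partners at B3LYP-D3(BJ)/def2-SVP in the gas phase. On the same geometries, the second level gives a barrier of 17.9 kcal/mol in electronic energy above the complex of the two partners at ωB97M-V/def2-TZVP//B3LYP-D3(BJ)/def2-SVP in the gas phase.

What does the molecule look like beyond the top, in the product-side part of the stretch? Again the two closing gaps are what to look at, each with its length and its bond order, along with the energy relative to the starting complex. There, at 75% of the stretch of the path in which the bonds change the electronic energy at B3LYP-D3(BJ)/def2-SVP in the gas phase is 0.5 kcal/mol below the complex of the two partners, with C8-C3 at 1.58 Å (bond order 0.93), N2-C1 at 2.08 Å (0.51).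

Is there any stop on the way between the two ends? The calculation finds that the path runs in one stage.

That leaves the question of sequence for the two new bonds of the ring. As for that, along the path N2-C1 lags behind C8-C3.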